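In the diene `Cl[C:2]1=[CH:5][CH:7]=[CH:4]C1` a chlorine atom sits on C2, one end of the four-carbon unit C2, C5, C7, C4, and a methylene group ties C2 to C4 into a five-membered ring. In the alkene `O=C/[CH:6]=[CH:8]/Cl` the aldehyde group stands on C6 and a chlorine atom on C8, on opposite sides of the double bond. The product `O=C[C@H:6]1[C@H:4]2C[C@:2](Cl)([CH:5]=[CH:7]2)[C@@H:8]1Cl` shows what must happen. C2-C8 forms and C4-C6 forms, so the two chlorine-bearing carbons become neighbours, while C6 with its aldehyde group is joined to the unsubstituted diene end. C2-C5, C7-C4 and C8-C6 each drop to a single bond, and C5-C7 rises to a double bond. The methylene group ends as the one-carbon bridge of a bicyclic skeleton.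

At the saddle point the reacting atoms form a ring of six atoms, with the diene s-cis and the approach exo. This structure and the minima on both sides were optimised at B3LYP-D3(BJ)/def2-SVP in the gas phase; every other level enters as a single point on those structures. How high is the barrier at the level of the optimisation, and what does each of the other levels make of it? What does each level give for the reaction energy? A convention comes before any energy: energies are given in electronic energy at B3LYP-D3(BJ)/def2-SVP in the gas phase, unless something else is named, and a barrier is counted from the separated molecules.

For the climb to the saddle point, keeping the structures of the saddle point and of the minima on both sides as B3LYP-D3(BJ)/def2-SVP gave them, the barrier in electronic energy above the separated molecules in the gas phase is 8.4 kcal/mol at B3LYP-D3(BJ)/def2-SVP, 15.1 kcal/mol at M06-2X/def2-TZVP and 15.1 kcal/mol at ωB97X-D/6-311+G(d,p).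

The energy of the whole step is taken level by level. At the level of the optimisation the calculation gives a reaction energy of -27.3 kcal/mol in electronic energy between the separate, relaxed molecules of the two sides at B3LYP-D3(BJ)/def2-SVP in the gas phase. The first set of single points yields a reaction energy of -26.7 kcal/mol in electronic energy between the separate, relaxed molecules of the two sides at M06-2X/def2-TZVP//B3LYP-D3(BJ)/def2-SVP in the gas phase. The second set yields a reaction energy of -30.6 kcal/mol in electronic energy between the separate, relaxed molecules of the two sides at ωB97X-D/6-311+G(d,p)//B3LYP-D3(BJ)/def2-SVP in the gas phase.

There remain the differences in the barrier against the level of the optimisation, in the same order of levels. For the first, in electronic energy in the gas phase, the change from B3LYP-D3(BJ)/def2-SVP to M06-2X/def2-TZVP//B3LYP-D3(BJ)/def2-SVP raises the barrier, counted from the separated molecules, by 6.7 kcal/mol. For the second, in electronic energy in the gas phase, the change from B3LYP-D3(BJ)/def2-SVP to ωB97X-D/6-311+G(d,p)//B3LYP-D3(BJ)/def2-SVP raises the barrier, counted from the separated molecules, by 6.7 kcal/mol.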